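I start with the two molecules as drawn, `COC(=O)[C:7](C#N)=[N+:3]=[N-:4]` and `C[Se][CH:9]=[CH2:5]`. C7 carries a methyl ester group and a cyano group, and it is joined to N3, which is joined to the terminal N4. N3 is drawn with a positive formal charge, N4 with a negative one. In the alkene, C9 carries the methylselanyl group and C5 is a plain methylene end.

The product is `COC(=O)[C@:7]1(C#N)[N:3]=[N:4][CH2:5][C@H:9]1[Se]C`. I read off what has to happen. C7-C9 forms. N4-C5 forms. C7-N3 drops to a single bond, and C9-C5 drops to a single bond. The two new bonds close a ring, and in the drawn product it has five members.

Now my questions. How high is the saddle point of this ring closure? From which starting point do I count it? And what does the same geometry give when other methods evaluate it?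

I need a convention before any energy: the level is ωB97M-V/def2-TZVP//B3LYP-D3(BJ)/def2-SVP in the gas phase and the energies are given in electronic energy, unless something else is named; a barrier is counted from the separated molecules.

With that fixed, I commit to the main figure, and the step has a 21.5 kcal/mol barrier in electronic energy above the separated molecules at ωB97M-V/def2-TZVP//B3LYP-D3(BJ)/def2-SVP in the gas phase.

Next, the starting point of the count. What do I get when the two molecules are already side by side at the start? For that start the calculation finds a 26.5 kcal/mol barrier in electronic energy above the complex of the two partners at ωB97M-V/def2-TZVP//B3LYP-D3(BJ)/def2-SVP in the gas phase.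

How far apart do the two zeros lie at the method that produced the geometries? There, counted from the complex of the two partners the barrier in electronic energy at B3LYP-D3(BJ)/def2-SVP in the gas phase is 8.3 kcal/mol higher than counted from the separated molecules. One caution: in a basis of this size each partner borrows the other's basis functions once the two are close, which lowers the complex and the transition state by a few kcal/mol against the separated molecules (basis-set superposition).

Now the methods, one geometry throughout. Side by side: with the saddle point and the minima on both sides kept as optimised at B3LYP-D3(BJ)/def2-SVP, the barrier in electronic energy above the separated molecules in the gas phase comes to 14.1 kcal/mol at B3LYP-D3(BJ)/def2-SVP, 23.0 kcal/mol at M06-2X/def2-TZVP, 16.6 kcal/mol at PBE0-D3(BJ)/def2-TZVP, 20.0 kcal/mol at ωB97X-D/def2-SVP and 21.5 kcal/mol at ωB97M-V/def2-TZVP.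

I take the shifts one at a time. Set against B3LYP-D3(BJ)/def2-SVP, PBE0-D3(BJ)/def2-TZVP//B3LYP-D3(BJ)/def2-SVP raises the barrier, counted from the separated molecules, by 2.4 kcal/mol, both in electronic energy in the gas phase. Then the next one: set against B3LYP-D3(BJ)/def2-SVP, ωB97X-D/def2-SVP//B3LYP-D3(BJ)/def2-SVP raises the barrier, counted from the separated molecules, by 5.9 kcal/mol, both in electronic energy in the gas phase. And the remaining one: set against B3LYP-D3(BJ)/def2-SVP, M06-2X/def2-TZVP//B3LYP-D3(BJ)/def2-SVP raises the barrier, counted from the separated molecules, by 8.9 kcal/mol, both in electronic energy in the gas phase.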